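Study notes on a silyl shift, one group changed. Both reactants are five-membered rings: `[SiH3:4][C@@H:5]1[CH:6]=[CH:3][CH:8]=[C:7]1c1ccc(Cl)cc1` and `CO[C:7]1=[CH:8][CH:3]=[CH:6][C@@H:5]1[SiH3:4]`. In each, C5 carries a hydrogen and the silyl group with Si4, and its ring neighbour C7 carries the group that varies: 4-chlorophenyl in one member, methoxy in the other. Si4-C7 forms and Si4-C5 breaks, so the changed group sits directly on the atom that gains the new bond. C5-C6 and C8-C3 each rise to a double bond. C7-C8 and C3-C6 each drop to a single bond.

The forecaster reasoned that the migrating silyl group would leave excess electron density in the ring, gathered mainly at C5 and C7. It expected the 4-chlorophenyl group to accept that charge at C7 and to give up only moderate conjugation with the diene. The forecaster thought the methoxy group would push lone-pair density onto a carbon already receiving charge, and that it would forfeit its conjugation with the diene as C7 turned tetrahedral. The forecaster concluded that the 4-chlorophenyl member would have the lower barrier, and it also guessed the size of the gap.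

For the energies, the level is ωB97M-V/def2-TZVP//B3LYP-D3(BJ)/def2-SVP in the gas phase and the energies are given in electronic energy, unless something else is named; a barrier is counted from the reactant at its lowest located minimum. The blind forecast that the 4-chlorophenyl member would have the lower barrier holds: the barrier in electronic energy above the reactant at its lowest located minimum at ωB97M-V/def2-TZVP//B3LYP-D3(BJ)/def2-SVP in the gas phase for the methoxy member, 19.3 kcal/mol, is higher than that for the 4-chlorophenyl member, 14.5 kcal/mol. On the size of the gap, the blind forecast of 3.0 kcal/mol for the gap by which the 4-chlorophenyl member would lie below the other, both barriers taken in electronic energy above the reactant at its lowest located minimum at ωB97M-V/def2-TZVP//B3LYP-D3(BJ)/def2-SVP in the gas phase, came out 1.8 kcal/mol too small, which counts as a hit. Member against member, the barrier in electronic energy above the reactant at its lowest located minimum at ωB97M-V/def2-TZVP//B3LYP-D3(BJ)/def2-SVP in the gas phase of the 4-chlorophenyl member lies 4.8 kcal/mol below that of the methoxy member.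

Before going into the transition states, a note to self: by bond order is meant the Wiberg bond order in the IAO basis, by charge the IAO charge, at B3LYP-D3(BJ)/def2-SVP. The new bond is the one to ask about to begin with, since it ends on the carbon carrying the changed group. The two saddle points have Si4-C7 measuring 2.16 Å at the transition state of the 4-chlorophenyl member and Si4-C7 measuring 2.13 Å at the transition state of the methoxy member. Then the breaking bond: Si4-C5 at the transition state of the methoxy member, 2.24 Å, is longer than that bond at the transition state of the 4-chlorophenyl member, 2.18 Å. Inside the 4-chlorophenyl member, Si4-C7 at the transition state of the 4-chlorophenyl member, 2.16 Å, and Si4-C5, 2.18 Å, are about the same. Inside the methoxy member, Si4-C7 at the transition state of the methoxy member, 2.13 Å, is shorter than Si4-C5, 2.24 Å. Placing each on the path, the transition state of the 4-chlorophenyl member is central, and the transition state of the methoxy member is late.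

On C7 itself, the charge on C7 at the transition state of the 4-chlorophenyl member, -0.10 e, is more negative than that at the transition state of the methoxy member, 0.09 e. The two members are about the same in the charge on Si4 and the charge on C5, all at the transition state. Where the step ends, the reaction energy in electronic energy between the separate, relaxed molecules of the two sides at ωB97M-V/def2-TZVP//B3LYP-D3(BJ)/def2-SVP in the gas phase for the 4-chlorophenyl member, 5.4 kcal/mol, is lower than that for the methoxy member, 14.1 kcal/mol. Last, the barriers once more, on the level of the geometries: the barrier in electronic energy above the reactant at its lowest located minimum at B3LYP-D3(BJ)/def2-SVP in the gas phase for the 4-chlorophenyl member, 17.2 kcal/mol, is lower than that for the methoxy member, 20.9 kcal/mol.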